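The forecaster could see the drawn step: `C[C@@H](C=O)[c:8]1[n:1][s:4][c:3](=O)[o:5]1>>C[C@@H](C=O)[C:8]#[N+:1][S-:4].O=[C:3]=[O:5]`. It could see which bonds change, and it saw no number from the calculation.

As drawn, from left to right, this step is a loss of carbon dioxide from a 1,3,4-oxathiazol-2-one to a nitrile sulfide.

The starting material is a five-membered ring made of C8, N1, S4, C3 and O5, with a carbonyl oxygen on C3. C8 carries the side chain, a carbon bearing a methyl group and an aldehyde group. Two ring bonds break, C8-O5 and S4-C3. C3 leaves with O5 and the carbonyl oxygen as carbon dioxide. The rest of the molecule ends in C8, N1 and S4, drawn with a triple bond between C8 and N1 and a negative charge on S4.

From these drawings the forecaster worked toward a barrier, two lengths and the position of the transition state. The forecaster reasoned that the very stable carbon dioxide would help the step along, but that the high-energy dipole would cost energy. The forecaster judged that the side chain on C8 would not conjugate with the ring, so the barrier should resemble that of a ring with a plain alkyl group. The forecaster expected the aldehyde to matter little at its distance from the breaking bonds. On these lines it guessed a figure for the barrier.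

For the lengths, the forecaster reasoned that the incipient triple bond between C8 and N1 would ease the cleavage of C8-O5. The forecaster expected S4-C3 to start out as the longer bond and to stretch the most in absolute terms. It guessed a length for each of the two bonds at the transition state. The forecaster reasoned that a very stable leaving fragment and a dipole forming at a late stage would give a central transition state.

Now to the calculation, starting with the energies. Here the level is ωB97M-V/def2-TZVP//B3LYP-D3(BJ)/def2-SVP in the gas phase and the energies are given in electronic energy, unless something else is named; a barrier is counted from the minimum at the reactant end of the path. The climb out of the ring comes to a 40.2 kcal/mol barrier in electronic energy above the minimum at the reactant end of the path at ωB97M-V/def2-TZVP//B3LYP-D3(BJ)/def2-SVP in the gas phase. The blind forecast of 33.0 kcal/mol for the barrier in electronic energy above the minimum at the reactant end of the path at ωB97M-V/def2-TZVP//B3LYP-D3(BJ)/def2-SVP in the gas phase was 7.2 kcal/mol too low. For the step as a whole, the calculation has a reaction energy of 18.3 kcal/mol in electronic energy between the minima at the two ends of the path at ωB97M-V/def2-TZVP//B3LYP-D3(BJ)/def2-SVP in the gas phase.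

The top of that climb is a true saddle point, with a single imaginary frequency of 431i cm-1. A chemist will look at the two ring bonds there. The carbon-oxygen bond comes up with C8-O5 measuring 1.36 Å at the reactant end of the path and then C8-O5 measuring 2.04 Å at the transition state. The forecast of 1.90 Å for C8-O5 was 0.14 Å too short, which counts as a hit. On the other side of the ring, the optimised structures have S4-C3 measuring 1.79 Å at the reactant end of the path and then S4-C3 measuring 2.21 Å at the transition state. For this second distance, the forecast of 2.30 Å for S4-C3 was 0.09 Å too long, which counts as a hit. The guess that S4-C3 would stretch the most does not hold, however: C8-O5 has lengthened more at the transition state. In the motion over the top, C8-O5 makes up 66% of the stretching of the two breaking bonds in the imaginary mode, and S4-C3 makes up 34% of the stretching of the two breaking bonds in the imaginary mode.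

Distances are one way of reading the bonding, and bond orders and charges are another. In what comes next, charges are IAO charges and bond orders are Wiberg bond orders in the IAO basis, at B3LYP-D3(BJ)/def2-SVP. The two ring bonds on their way out stand at C8-O5 with a bond order of 0.26 at the transition state and S4-C3 with a bond order of 0.52. Inside the two departing fragments the calculation has C8-N1 with a bond order of 2.29 and C3-O5 with a bond order of 1.54.

The charges can be read atom by atom. Sulfur carries 0.34 e on S4 at the reactant end of the path and then 0.09 e on S4 at the transition state. The ring oxygen carries -0.30 e on O5 at the reactant end of the path and then -0.44 e on O5 at the transition state. The carbonyl carbon has 0.37 e on C3 at the reactant end of the path and then 0.52 e on C3 at the transition state. The ring carbon with the side chain has 0.32 e on C8 at the reactant end of the path and then 0.29 e on C8 at the transition state.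

What remains is the course of the bond changes. Along the path the bonds change in one stage. At the transition state, C8-O5 is further along than S4-C3. In figures, C8-O5 stands at 75% of its change in bond order at the transition state, while S4-C3 stands at 50% of its change in bond order. The two breaking bonds have made 63% of their change in bond order on average. As for where the transition state stands on the path, the blind forecast that the transition state would be central does not hold: the transition state is late.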